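Take the reaction `Cl[C:3]#[N+:5][N-:2]c1ccccc1.CN(C)C(=O)[C:6]#[N:1]>>CN(C)C(=O)[c:6]1[n:2](-c2ccccc2)[n:5][c:3](Cl)[n:1]1` and ask yourself: which bonds have to be made, and which have to be broken? You have to make two new bonds, C3-N1 and N2-C6. The pairs C3-N5 and N1-C6 stand as triple bonds on the left and as ring bonds on the right.

As drawn, from left to right, this step is a 1,3-dipolar cycloaddition of a nitrile imine to a cyano group.

What is the molecule that carries C3? You have a chain of C3, N5 and N2, with a formal plus charge on N5, a formal minus charge on N2 and a single bond joining those two nitrogens. What sits at the ends of that chain? C3 bears a chlorine atom, and N2 bears a phenyl group.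

And its partner? You are looking at a dimethylamide whose carbonyl carbon bears a cyano group: C6 is the cyano carbon, bonded to that carbonyl carbon, and N1 is the cyano nitrogen, the end of the molecule.

What comes out on the right? One neutral molecule, a triazole: a five-membered ring of two carbons and three nitrogens. Read it in order and you meet C6, N2, N5, C3 and N1, and N1 is bonded back to C6. Count the neighbours at the new bonds. C3 has two on the left and three on the right, with N1 as the new one. N2 also has two on the left and three on the right, with C6 as the new one.

The comparison is of electronic energies in the gas phase; the geometries come from B3LYP-D3(BJ)/def2-SVP and stay the same at both levels; each reaction energy is taken between the separate, relaxed molecules of the two sides. This step's reaction energy reads -86.0 kcal/mol at M06-2X/def2-TZVP and -89.8 kcal/mol at ωB97M-V/def2-TZVP; the shift is -3.8 kcal/mol. Within the class, over 76 counted steps, the same change of level shifts the reaction energy by -2.8 kcal/mol in the median, by -3.8 kcal/mol to -1.9 kcal/mol in eight of ten; among those counted, this step lies at the lower end of that span. For a further step of this class, take 2.8 kcal/mol off its reaction energy at M06-2X/def2-TZVP to estimate the one at ωB97M-V/def2-TZVP, with a margin of 1.0 kcal/mol, as far as that span reaches from the median; that margin is on the change of level alone. For this step the rule yields -86.0 kcal/mol less 2.8 kcal/mol, that is -88.8 kcal/mol; at ωB97M-V/def2-TZVP the calculation gives -89.8 kcal/mol; the two values lie 1.0 kcal/mol apart, inside the margin; without the median shift the two values lie 3.8 kcal/mol apart.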